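`C/[N:3]=[N+:6](\C)[N-:7]c1ccc(F)cc1.Br[C:5]#[CH:1]>>C[N:3]1[N:6](C)[N:7](c2ccc(F)cc2)[CH:1]=[C:5]1Br`

`C/[N:3]=[N+:6](\C)[N-:7]c1ccccc1.Br[C:5]#[CH:1]>>C[N:3]1[N:6](C)[N:7](c2ccccc2)[CH:1]=[C:5]1Br`

The two reactions shown share their class: either one, taken from left to right as drawn, is a 1,3-dipolar cycloaddition of an azimine to an alkyne.

Both reactions use the same alkyne, bromoacetylene, with bromine on C5 and hydrogen on C1, and in both the azimine carries one methyl group on N3 and another on N6. The left-hand side of each reaction is two separate molecules: that alkyne and an open chain of three nitrogens, N3, N6 and N7. In this chain, N3 and N6 share a double bond, N6 has a formal positive charge and N7 a formal negative charge. The right-hand side of each reaction is one molecule with no formal charges, a five-membered ring made up of N3, N6, N7, C1 and C5.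

Two new bonds appear on the right: N3-C5 forms and N7-C1 forms. N3-N6 drops to a single bond. C5-C1 is a triple bond on the left and a double bond on the right. Neither of these two connections is gone.

The one group that changes is the ring substituent on N7: the 4-fluorophenyl member has a 4-fluorophenyl group there, and the phenyl member has a phenyl group. On both sides of each reaction, this group sits directly on N7, an atom that takes up a new bond. The fluorine itself is further off, on the ring carbon opposite the one attached to N7; in the phenyl member, that carbon carries hydrogen.

Reactants and products keep their gas-phase structures, and the solvent model is applied to these in a single-point calculation; both reaction energies are defined alike: the difference between the separate, relaxed molecules of the two sides, with the left-hand side subtracted; lower means further towards the negative; at 1.0 kcal/mol or less apart, two reaction energies are too close to call; what is compared throughout is the electronic reaction energy at B3LYP-D3(BJ)/def2-SVP.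

The reaction energies in the gas phase are -59.9 kcal/mol (the 4-fluorophenyl member) and -71.4 kcal/mol (the phenyl member): the phenyl member is lower in reaction energy by 11.5 kcal/mol.

The 4-fluorophenyl member's reaction energy in a conductor-like polarizable continuum model of toluene amounts to -57.7 kcal/mol, the phenyl member's to -67.1 kcal/mol, so that the phenyl member lies 9.4 kcal/mol lower.

Run the phenyl member's reaction forwards and the 4-fluorophenyl member's backwards, on paper: the energy of that exchange is the phenyl member's reaction energy less the 4-fluorophenyl member's.

The step from the gas phase to the conductor-like model of toluene changes the reaction energy of the 4-fluorophenyl member by +2.2 kcal/mol and that of the phenyl member by +4.3 kcal/mol; the difference reads -11.5 kcal/mol in the gas phase and -9.4 kcal/mol in the conductor-like model of toluene and so changes by 2.1 kcal/mol.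

The count for this class covers 570 pairs built from 377 reactions: 0.8 kcal/mol is the median size of a difference's change, 3.7 kcal/mol that of a reaction energy's shift; in eight pairs out of ten the change is 1.7 kcal/mol or less; for the 447 pairs that can be ranked in the gas phase, the ranking in the conductor-like model of toluene is the same in 423, reversed in none and too close to call in 24; this pair is part of that count.

For one more pair from the class, no correction is applied: the difference in the gas phase is taken over in the conductor-like model of toluene, and eight times out of ten that misses by 1.7 kcal/mol or less; the ranking is kept in 423 of 447 ranked pairs; one reaction energy alone shifts by 3.7 kcal/mol in the median, at least double the 0.8 kcal/mol of a difference; agreement between the two settings is counted; the accuracy of the continuum model is a separate matter.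

The rule, applied to this pair, misses by 2.1 kcal/mol, outside the 1.7 kcal/mol allowed; and the phenyl member keeps the lower reaction energy from the gas phase to the conductor-like model of toluene.

How often such an estimate holds was counted on some computed cases of the class; for further cases it may hold less often.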